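Question: for the step `C=C(C[CH:9]([OH:7])[CH3:2])[C:4](=O)[OH:5]>>C=C(C[CH:9]=[O:7])[C:4](=O)[CH3:2].[OH2:5]`, how high is the barrier, how long are C2-C4 and O7-H7 at the saddle point, and where on the path does that saddle point lie?

The forecaster could see the drawn structures, the list of bonds that change, the method and the medium, and what was asked. It could see no energy, no length and no bond order of the calculation. The structures themselves say this much. In `C=C(C[CH:9]([OH:7])[CH3:2])[C:4](=O)[OH:5]` the methyl carbon C2 sits on the alcohol carbon C9, which also carries the hydroxyl oxygen O7 with its hydrogen H7. The acid carbon C4 carries the hydroxyl oxygen O5. On the way to `C=C(C[CH:9]=[O:7])[C:4](=O)[CH3:2]` and `[OH2:5]`, C9-C2 breaks and C2-C4 forms, O7-H7 breaks and O5-H7 forms, and C4-O5 breaks. C9-O7 rises to a double bond. The six atoms C2, C4, O5, H7, O7 and C9 close a ring at the transition state.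

The forecaster reasoned that a saturated carbon would be a poor migrating group. It argued that the methyl group would have to bridge two distant carbons with directional bonding, and that it could not stretch between them the way a proton can. Cutting the hydroxyl group off an acid carbon was expected to be costly even with a proton handed over from O7. The forecaster thought that the rest of the chain would give no help with partial charges. From this it expected a barrier above that of ordinary pericyclic reactions. For the geometry, the forecaster pictured the methyl group roughly midway between its two carbons, so that the new carbon-carbon bond should be only partly made. The bond from O7 to H7 was expected to be stretched but still intact, since the forecaster thought the proton would respond quickly once the oxygen took on carbonyl character. With making and breaking balanced around the ring, the saddle point should be central.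

Now the calculation, geometry first. The optimised saddle point has C2-C4 measuring 2.01 Å at the transition state, on the way to C2-C4 measuring 1.51 Å at the product end of the path. On this carbon-carbon distance, the blind forecast of 2.15 Å for C2-C4 at the transition state came out 0.14 Å too long, which counts as a hit. The methyl group's old bond is found as C9-C2 measuring 2.40 Å, against C9-C2 measuring 1.53 Å at the reactant end of the path. The methyl group thus lies nearer to C4 than the roughly midway position that the forecaster pictured. The proton comes next: the structure shows O7-H7 measuring 1.15 Å at the transition state and O5-H7 measuring 1.26 Å. The forecast of 1.15 Å for O7-H7 came out exactly right, which counts as a hit.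

How far have the bonds come? Here the bond orders are of Wiberg's kind, in the IAO basis and the charges are IAO charges, at B3LYP-D3(BJ)/def2-SVP. By this count C9-C2 has covered 73% of the way to its product bond order at the transition state, and C2-C4 has covered 49% of the way to its product bond order. For the proton's two bonds, O7-H7 and O5-H7 are about equally far along at the transition state. Over the whole ring, on average the several forming and breaking bonds stand at 50% of their change in bond order at the transition state. As to the place of the saddle point on the path, the blind forecast that the transition state would be central holds: the saddle point is central.

The energy remains, and energies are given in electronic energy at ωB97M-V/def2-TZVP//B3LYP-D3(BJ)/def2-SVP in the gas phase, unless something else is named, and a barrier is counted from the minimum at the reactant end of the path. The products lie at an 18.9 kcal/mol reaction energy in electronic energy between the minima at the two ends of the path at ωB97M-V/def2-TZVP//B3LYP-D3(BJ)/def2-SVP in the gas phase. The climb to the six-membered ring is computed as a barrier in electronic energy above the minimum at the reactant end of the path at ωB97M-V/def2-TZVP//B3LYP-D3(BJ)/def2-SVP in the gas phase that comes to 93.0 kcal/mol. For this height, the blind forecast of 72.0 kcal/mol for the barrier in electronic energy above the minimum at the reactant end of the path at ωB97M-V/def2-TZVP//B3LYP-D3(BJ)/def2-SVP in the gas phase came out 21.0 kcal/mol too low.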